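`COC[n:7]1[n:2][n:1][c:5](-c2ccccc2)[n:6]1`

Look at the two groups on the ring: a methoxymethyl group sits on N7 and a phenyl group on C5. Here is the step as drawn: `COC[n:7]1[n:2][n:1][c:5](-c2ccccc2)[n:6]1>>COC[N-:7][N+:6]#[C:5]c1ccccc1.[N:2]#[N:1]`. The step drawn here, read from left to right, is a loss of dinitrogen from a 2-substituted tetrazole to a nitrile imine.

On the left you have one molecule, the tetrazole `COC[n:7]1[n:2][n:1][c:5](-c2ccccc2)[n:6]1`. What kind of ring is it? A ring of five atoms, four of them nitrogen and one carbon. On the right you have two molecules, the nitrile imine `COC[N-:7][N+:6]#[C:5]c1ccccc1` and dinitrogen `[N:2]#[N:1]`. Which bonds are gone? Two break, C5-N1 and N7-N2. And what do those two breaks do to the ring? They open it, and its five atoms end up in two molecules: C5, N6 and N7 in the chain of the nitrile imine, N2 and N1 in dinitrogen. Which bonds are new? You will find no bond on the right between atoms that stood unbonded on the left. What you do find is a new way of drawing two bonds: C5-N6 stands as a triple bond in the nitrile imine, and N2-N1 stands as the triple bond of dinitrogen. What about formal charges? The chain on the right carries minus on N7 and plus on N6.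

The class is one in which one molecule becomes two; the level is B3LYP-D3(BJ)/def2-SVP in the gas phase, for geometries and harmonic frequencies too; a reaction energy here is the product side's energy less the reactant side's, taken between the separate, relaxed molecules of the two sides; 298.15 K, every species an ideal gas at 1 atm. This step's reaction energy: 25.6 kcal/mol in electronic energy, 8.2 kcal/mol in free energy; the correction is -17.4 kcal/mol. The entropy term alone comes to -14.0 kcal/mol: two molecules move and turn freely where one did, and what was vibration is now free motion; beside the entropy term stands -3.4 kcal/mol of zero-point energy and thermal enthalpy. For the 8,144 computed steps of whatever class in which one molecule becomes two, the largest with 24 non-hydrogen atoms, the correction has a median of -15.1 kcal/mol, and four in five lie between -17.1 kcal/mol and -13.3 kcal/mol; where no class is known, take 15.1 kcal/mol off the electronic reaction energy and keep a margin of 2.0 kcal/mol. The margin is too narrow for some kinds of splitting, though, which take off about 18 kcal/mol. Among 274 counted steps of this class the median correction is -16.5 kcal/mol; -17.2 kcal/mol to -15.7 kcal/mol holds four in five; this step's own correction lies under that range. Knowing the class sharpens the estimate: take 16.5 kcal/mol off the electronic reaction energy of a further step to reach the one in free energy, margin 0.8 kcal/mol, that range's farthest reach from its median; such a margin covers the correction alone and says nothing of how accurate either reaction energy is. On this step the coarser rule gives 10.5 kcal/mol against 8.2 kcal/mol computed: 2.3 kcal/mol apart, outside the coarser rule's margin of 2.0 kcal/mol. With the class's median instead, 25.6 kcal/mol less 16.5 kcal/mol makes 9.1 kcal/mol, 0.9 kcal/mol away from the computed 8.2 kcal/mol, outside the class's margin of 0.8 kcal/mol; the nearer estimate is the class's.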